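Let us start with what is on the board: two molecules, `O=[C:8]=[C:5](F)F` and `FC(F)(F)[C:6]#[C:9]C1CCC1`, and the same two molecules start both paths. In the molecule on the left, C8 carries the oxygen and C5 carries both fluorines. In the molecule on the right, C6 carries the trifluoromethyl group and C9 carries the cyclobutyl ring. Each path makes two new bonds between these molecules, and each product holds a four-membered ring. What differs is which carbon of the triple bond goes to which carbon of the other molecule.

Here is one way to draw it: `O=[C:8]=[C:5](F)F.FC(F)(F)[C:6]#[C:9]C1CCC1>>O=[C:8]1[C:5](F)(F)[C:9](C2CCC2)=[C:6]1C(F)(F)F`. This is the heavier-group carbon to carbonyl carbon path: C6 goes to C8 and C9 goes to C5, forming C8-C6 and C5-C9. Walk round the new ring and we meet C8, C5, C9, C6, and then C8 again.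

Here is the other: `O=[C:8]=[C:5](F)F.FC(F)(F)[C:6]#[C:9]C1CCC1>>O=[C:8]1[C:5](F)(F)[C:6](C(F)(F)F)=[C:9]1C1CCC1`. This is the lighter-group carbon to carbonyl carbon path: C9 goes to C8 and C6 goes to C5, forming C8-C9 and C5-C6. Now the walk round the ring meets C8, C5, C6, C9. On both paths C5-C8 drops to a single bond, and C6-C9 is drawn triple on the left and double on the right.

That leaves us with open questions. What does the saddle point of each path look like? How high does each barrier stand above the shared zero? What tells the two saddle points apart?

One convention for the board: by bond order is meant the Wiberg bond order in the IAO basis, at B3LYP-D3(BJ)/def2-SVP. Take the path that joins C6 to C8. Its optimised saddle point has 2.86 Å for C5-C9 and 2.00 Å for C8-C6 at the transition state of the heavier-group carbon to carbonyl carbon path. How far has each new bond come there? C8-C6 stands at 31% of its change in bond order, and C5-C9 stands at 8% of its change in bond order.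

Now we walk along the path that joins C9 to C8. Its saddle point has 2.69 Å for C5-C6 and 1.90 Å for C8-C9 at the transition state of the lighter-group carbon to carbonyl carbon path. We ask the same thing of these two bonds. C8-C9 stands at 38% of its change in bond order, and C5-C6 stands at 11% of its change in bond order.

Both saddle points are drawn, and we can turn to energies. Unless something else is named, an energy here is an electronic energy at ωB97M-V/def2-TZVP on geometries from B3LYP-D3(BJ)/def2-SVP in the gas phase and a barrier is counted from the separated molecules. How high is each barrier? From the heavier-group carbon to carbonyl carbon path to the lighter-group carbon to carbonyl carbon path the barrier in electronic energy above the separated molecules at ωB97M-V/def2-TZVP//B3LYP-D3(BJ)/def2-SVP in the gas phase goes up by 3.1 kcal/mol, from 7.3 kcal/mol to 10.4 kcal/mol. On these numbers, the heavier-group carbon to carbonyl carbon path is favoured over the lighter-group carbon to carbonyl carbon path, of the paths computed.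

Now we set the two saddle points side by side, one question at a time. How do the two new bonds stand against each other on the path that joins C6 to C8? C8-C6 at the transition state of the heavier-group carbon to carbonyl carbon path, 2.00 Å, is shorter than C5-C9, 2.86 Å, and at the transition state of the heavier-group carbon to carbonyl carbon path, C5-C9 is less advanced than C8-C6. We put the same question to the path that joins C9 to C8. C8-C9 at the transition state of the lighter-group carbon to carbonyl carbon path, 1.90 Å, is shorter than C5-C6, 2.69 Å, and at the transition state of the lighter-group carbon to carbonyl carbon path, C8-C9 is further along than C5-C6. Where along the way do the saddle points fall? The transition state is early in both paths.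

What about the far side of the two saddle points? In `O=C1C(C(F)(F)F)=C(C2CCC2)C1(F)F` the trifluoromethyl group stands on the ring carbon next to the carbonyl carbon, and in `O=C1C(C2CCC2)=C(C(F)(F)F)C1(F)F` the cyclobutyl ring stands there. How do the two reaction energies compare? The reaction energy in electronic energy between the separate, relaxed molecules of the two sides at ωB97M-V/def2-TZVP//B3LYP-D3(BJ)/def2-SVP in the gas phase on the heavier-group carbon to carbonyl carbon path, -74.8 kcal/mol, and that on the lighter-group carbon to carbonyl carbon path, -73.9 kcal/mol, are about the same.

One last pair of numbers goes on the board, and we leave it beside the earlier pair for everyone to read. The barrier in electronic energy above the separated molecules at B3LYP-D3(BJ)/def2-SVP in the gas phase on the lighter-group carbon to carbonyl carbon path, 5.3 kcal/mol, is higher than that on the heavier-group carbon to carbonyl carbon path, 2.2 kcal/mol.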